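What number is the barrier of this step, given that one saddle point can be quoted as several?

In the reaction as drawn, `O=c1[nH]c(-c2c(cccc2)-c2ccc(cc2)Cn2c(CO)[c:5](nc2CCCC)[Cl:7])no1.C[NH:8]C>>C(CC)Cc1n(c(CO)[c:5]([NH+:8](C)C)n1)Cc1ccc(-c2c(-c3noc(=O)[nH]3)cccc2)cc1.[Cl-:7]`, the substrate holds a ring of five atoms, two of them nitrogen. In that ring C5 bears Cl7, and its two ring neighbours are a nitrogen that carries no substituent and a carbon that carries a hydroxymethyl group. The ring carbon between the two nitrogens bears a butyl group, and the other ring nitrogen bears a methylene group linked to a biphenyl unit. The dimethylamine offers N8, which carries two methyl groups and one hydrogen. Between the two sides C5-N8 forms and C5-Cl7 breaks. The product carries a formal positive charge on N8, which keeps its hydrogen, and the chloride ion stands apart. The drawing shows an attack of a neutral amine at a heteroaryl carbon that bears chlorine.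

How high is the saddle point? What happens to that number when the kind of energy changes, and when the zero changes?

To begin, barriers count from the separate molecules, in gas-phase electronic energy, unless said otherwise. Behind energies and geometries stands OrbMol v2, a neural network potential. The step faces a barrier of 27.8 kcal/mol in electronic energy above the separated molecules. The path was followed from one initial conformer.

Next comes the kind of energy. In the treatment after Grimme, each vibration's entropy lies between that of a harmonic oscillator and that of a free rotor, the softer vibrations standing closer to the rotor, while zero-point energy and enthalpy stay harmonic. On the scale of free energy (low modes treated after Grimme, 1 atm and 298 K), the barrier from the isolated molecules is 14.8 kcal/mol above its value in electronic energy. The step then has a barrier of 42.6 kcal/mol in free energy above the isolated molecules.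

From where is the barrier counted? The isolated molecules form one zero, and the two partners lying together in one minimum form another. The electronic barrier is 8.5 kcal/mol higher from the partners' complex than from the separate molecules. The step here has a barrier of 36.3 kcal/mol in electronic energy above the two partners' complex. Beside it stands a barrier of 38.1 kcal/mol in free energy above the complex of the two partners.

Where does the step lead? It has a reaction energy of -20.5 kcal/mol in electronic energy between the path's two minima, with the products still together as an ion pair (the zero here is the complex, not the isolated molecules). The potential approximates ωB97M-V in def2-TZVPD. To agree with DFT on steps of this kind, the energy of the saddle point was lowered by three tenths of a kcal/mol.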